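The forecaster had the drawn structures and the bonds that change in front of it: `CC[S-:6].C[N+:3](C)(C)[CH3:2]>>CC[S:6][CH3:2].C[N:3](C)C`. It had no energy, no length and no charge from the calculation. S6 bears the negative charge of an anion, and N3 bears the positive charge of a cation. C2 is a methyl carbon bonded to N3. S6-C2 forms and C2-N3 breaks.

The step drawn here, read from left to right, is a bimolecular nucleophilic substitution at an onium salt by an anion. Partner A is `CC[S-:6]`, which bears S6, and partner B is `C[N+:3](C)(C)[CH3:2]`, which bears C2 and N3.

What has to be known first is how high the barrier should be. The forecaster reasoned that a polar medium would stabilise the separated ions and mute the pull between them. The forecaster reasoned that the neutral products would gain less from that medium, and that a genuine barrier would remain. The forecaster judged a methyl carbon the easiest kind of carbon to reach. The forecaster thought the sulfur anion an excellent nucleophile for that carbon. The forecaster judged the amine a reasonably good leaving group since it would depart as a neutral molecule. The forecaster concluded with one figure for the barrier.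

The next unknowns are the two lengths. The forecaster expected the sulfur-carbon contact to be stretched well beyond its equilibrium value, and it expected the carbon-nitrogen bond to be stretched from its starting length. What, then, should the transition state look like? The forecaster reasoned that the forming bond would be long and soft while the breaking bond would be shorter. The forecaster assumed a mild overall driving force, and it concluded that the transition state would be central.

Now the calculation. Does anything interrupt the path between the two sides? The path runs in one stage. One convention comes ahead of the energies: unless the sentence names something else, read every energy as electronic energy at ωB97M-V/def2-TZVP on geometries from B3LYP-D3(BJ)/ma-def2-SVP (with p functions on hydrogen) in a conductor-like polarizable continuum model of acetonitrile and every barrier as measured from the separated molecules; the geometries were optimised in that medium too. How much does the whole step come to? The two sides differ by a -13.1 kcal/mol reaction energy between the separate, relaxed molecules of the two sides, in electronic energy at ωB97M-V/def2-TZVP//B3LYP-D3(BJ)/ma-def2-SVP (with p functions on hydrogen) in a conductor-like polarizable continuum model of acetonitrile.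

And how high is the barrier? Level after level on the same structures (the saddle point and the minima on both sides, from B3LYP-D3(BJ)/ma-def2-SVP (with p functions on hydrogen)), the barrier in electronic energy above the separated molecules in a conductor-like polarizable continuum model of acetonitrile reads 19.2 kcal/mol at B3LYP-D3(BJ)/ma-def2-SVP (with p functions on hydrogen), 16.2 kcal/mol at B3LYP-D3(BJ)/def2-TZVP, 22.8 kcal/mol at M06-2X/def2-TZVP, 23.1 kcal/mol at ωB97X-D/def2-TZVP and 22.0 kcal/mol at ωB97M-V/def2-TZVP. The blind forecast of 21.0 kcal/mol for the barrier in electronic energy above the separated molecules at ωB97M-V/def2-TZVP//B3LYP-D3(BJ)/ma-def2-SVP (with p functions on hydrogen) in a conductor-like polarizable continuum model of acetonitrile was 1.0 kcal/mol too low, which counts as a hit. What does that climb consist of? The 0.1 kcal/mol of electronic energy to distort partner A, the 35.0 kcal/mol of electronic energy to distort partner B and the electronic interaction energy of -15.9 kcal/mol between them add up to the barrier of 19.2 kcal/mol in electronic energy above the separated molecules at B3LYP-D3(BJ)/ma-def2-SVP (with p functions on hydrogen) in a conductor-like polarizable continuum model of acetonitrile.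

Which lengths belong to the saddle point? For S6-C2 the optimised structures give an S6-C2 distance of 1.82 Å at the product end of the path and an S6-C2 distance of 2.43 Å at the transition state. The forecast of 2.35 Å for S6-C2 was 0.08 Å too short, which counts as a hit. For C2-N3 they give a C2-N3 distance of 1.50 Å at the reactant end of the path and a C2-N3 distance of 2.02 Å at the transition state. The forecast of 2.10 Å for C2-N3 was 0.08 Å too long, which counts as a hit. Are the three atoms in line? The saddle point shows an angle S6-C2-N3 of 177° at the transition state.

How far has the change gone at that point? Two terms need defining for this question: by bond order is meant the Wiberg bond order in the IAO basis, by charge the IAO charge, at B3LYP-D3(BJ)/ma-def2-SVP (with p functions on hydrogen). The charge comes next: partner A has given up 0.40 e of charge at the transition state, and partner B has taken up 0.40 e of charge at the transition state. Of the bonds themselves, the calculation reports S6-C2 with a bond order of 0.49 at the transition state and C2-N3 with a bond order of 0.42. S6-C2 has covered 47% of the way to its product bond order, and C2-N3 has covered 55% of the way to its product bond order. The two forming and breaking bonds have made 51% of their change in bond order on average. The blind forecast that the transition state would be central holds: the transition state is central.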